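Student: When a paper quotes one barrier for this hydrogen transfer from propane to acrylonitrile, how does that number differ from one level of theory to another?

Tutor: Let us begin with the structures. In `N#C[CH:2]=[CH2:6]` the carbon C2 bears the cyano group and is joined by a double bond to the methylene end C6. In `C[CH2:7][CH3:3]` the carbon C7 carries a methyl group and the hydrogen H7, and its neighbour C3 carries H3. The products are `C[CH:7]=[CH2:3]` and `N#C[CH2:2][CH3:6]`, so both hydrogens have changed molecules. Read bond by bond, C7-H7 breaks and C3-H3 breaks, while H7-C2 forms and H3-C6 forms. C7-C3 rises to a double bond, and C2-C6 drops to a single bond. At the saddle point the reacting atoms H7, C2, C6, H3, C3 and C7 form a ring of six atoms.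

The saddle point and the minima on both sides were optimised at B3LYP-D3(BJ)/def2-SVP in the gas phase. Every other level is a single point on those geometries. That leaves three questions. What does the dispersion term do to the barrier? What does going to the other level do to it? How high is the barrier at each level?

Before any energy we need a convention: barriers are counted from the separated molecules; unless something else is named they are given in electronic energy, in the gas phase, at B3LYP-D3(BJ)/def2-SVP.

Take the dispersion term to start with: at B3LYP-D3(BJ)/def2-SVP, in electronic energy, the D3(BJ) dispersion term lowers the barrier, counted from the separated molecules, by 5.6 kcal/mol.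

Now change the level itself and keep the geometries. Going from B3LYP-D3(BJ)/def2-SVP to ωB97M-V/def2-TZVP//B3LYP-D3(BJ)/def2-SVP, in electronic energy in the gas phase, raises the barrier, counted from the separated molecules, by 8.5 kcal/mol.

With the shifts told, the barriers themselves can be set side by side: with the saddle point and the minima on both sides kept as optimised at B3LYP-D3(BJ)/def2-SVP, the barrier in electronic energy above the separated molecules in the gas phase comes to 39.3 kcal/mol at B3LYP-D3(BJ)/def2-SVP, 44.8 kcal/mol at B3LYP/def2-SVP and 47.7 kcal/mol at ωB97M-V/def2-TZVP.

What about the two sides of the reaction, propane with acrylonitrile against propene with propionitrile? At the geometry's own level the calculation finds a -0.7 kcal/mol reaction energy in electronic energy between the separate, relaxed molecules of the two sides at B3LYP-D3(BJ)/def2-SVP in the gas phase. Leaving out the dispersion term gives a -0.7 kcal/mol reaction energy in electronic energy between the separate, relaxed molecules of the two sides at B3LYP/def2-SVP//B3LYP-D3(BJ)/def2-SVP in the gas phase. The remaining single points yield a -2.2 kcal/mol reaction energy in electronic energy between the separate, relaxed molecules of the two sides at ωB97M-V/def2-TZVP//B3LYP-D3(BJ)/def2-SVP in the gas phase.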